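The forecaster could see the structures, the bonds that change, the level and the medium, and it could see no number of the calculation. The reaction as drawn is `N[N:3]([CH:5]=O)/[CH:6]=[CH:2]\O>>N/[N:3]=[CH:6]/[CH:2](O)[CH:5]=O`. In the reactant, N3 carries an amino group, the formyl carbon C5 and the alkene carbon C6, and C2 at the other end of the double bond bears a hydroxyl group. In the product, C5 is bonded to C2, which keeps its oxygen, and N3 is joined to C6 by a double bond. The formyl carbon moves from N3 to C2: C5-C2 forms, N3-C5 breaks, N3-C6 rises to a double bond and C6-C2 drops to a single bond. At the transition state the reacting atoms form a ring of four atoms.

The forecaster pictured C5 bonded partially to both N3 and C2 at the crossing point. It reasoned that such a shift should be costly because two bonds to the same carbon would be exchanged at once. The forecaster argued that the amino nitrogen should make N3 a good leaving group. It mistakenly expected the enol hydroxyl to raise the electron density at C2 for attack on the electrophilic carbon C5; a hydroxyl on C2 in fact enriches the far alkene carbon, C6. The carbonyl oxygen on C5 should accept density at the crossing point. The forecaster concluded that these groups should bring the barrier under that of a bare hydrocarbon shift. The forecaster reasoned that tightly coupled atom motions would keep the transition state central. The forecaster expected N3-C5 to be stretched at that point and C5-C2 to be still somewhat longer.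

The optimised transition state carries a single imaginary frequency of 561i cm-1. The path runs in one stage. Of the stretching of the two forming and breaking bonds in the imaginary mode, C5-C2 makes up 88%, and of the stretching of the two forming and breaking bonds in the imaginary mode, N3-C5 makes up 12%.

How stretched is the breaking bond? It starts from an N3-C5 distance of 1.39 Å at the reactant end of the path. The optimised structure then has an N3-C5 distance of 1.52 Å at the transition state. The forecast of 1.90 Å for N3-C5 is 0.38 Å longer than the calculated value.

Where does the forming bond stand? Its end point is a C5-C2 distance of 1.52 Å at the product end of the path. The computed geometry of the crossing has a C5-C2 distance of 1.99 Å at the transition state. The forecast of 2.15 Å for C5-C2 is 0.16 Å longer than the calculated value.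

How far have the bonds come? For this question, charges are IAO charges and bond orders are Wiberg bond orders in the IAO basis, at B3LYP-D3(BJ)/def2-SVP. The two bonds of the exchange show a bond order of 0.47 for C5-C2 at the transition state and a bond order of 0.83 for N3-C5. The chain between N3 and C2 shows a bond order of 1.51 for N3-C6 and a bond order of 1.20 for C6-C2. C5-C2 has covered 49% of the way to its product bond order, while N3-C5 has covered 28% of the way to its product bond order. At the transition state, N3-C5 is less advanced than C5-C2. The two forming and breaking bonds have made 38% of their change in bond order on average at the transition state. The blind forecast that the transition state would be central does not hold: this is an early transition state.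

Which way has charge moved on the three atoms of the exchange? The migrating carbon shows C5 with a charge of 0.30 e at the reactant end of the path, set beside C5 with a charge of 0.21 e at the transition state. The atom it leaves shows N3 with a charge of -0.11 e at the reactant end of the path, set beside N3 with a charge of 0.02 e at the transition state. The atom it reaches shows C2 with a charge of 0.08 e at the reactant end of the path, set beside C2 with a charge of -0.02 e at the transition state.

What remains is the cost of the step. For the energies, the level is M06-2X/def2-TZVP//B3LYP-D3(BJ)/def2-SVP in the gas phase and the energies are given in electronic energy, unless something else is named; a barrier is counted from the minimum at the reactant end of the path. The step as a whole carries a reaction energy in electronic energy between the minima at the two ends of the path at M06-2X/def2-TZVP//B3LYP-D3(BJ)/def2-SVP in the gas phase that comes to 4.1 kcal/mol. The calculation assigns it a barrier in electronic energy above the minimum at the reactant end of the path at M06-2X/def2-TZVP//B3LYP-D3(BJ)/def2-SVP in the gas phase that comes to 54.4 kcal/mol. The blind forecast of 38.0 kcal/mol for the barrier in electronic energy above the minimum at the reactant end of the path at M06-2X/def2-TZVP//B3LYP-D3(BJ)/def2-SVP in the gas phase lies 16.4 kcal/mol under the calculated value.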